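How far along its path does the saddle point of this step lie, and where does that place it among steps of its kind?

Let us take it slowly. We begin at the reactant end of the path, before any bond has started to change. There the two molecules stand as they do on the left of this reaction: `C/[N:5]=[N+:6](\C)[N-:4]C(=O)CC#N.Br[C:8]#[CH:9]>>C[N:5]1[N:6](C)[N:4](C(=O)CC#N)[CH:9]=[C:8]1Br`. As drawn, from left to right, this step is a 1,3-dipolar cycloaddition of an azimine to an alkyne.

Take the azimine atom by atom. Its reacting part is a chain of three nitrogen atoms, N5, N6 and N4. N5 bears a methyl group and is joined by a double bond to N6. N6 bears a second methyl group and the formal positive charge. N6 is joined by a single bond to N4, which bears the formal negative charge. N4 also bears an acyl group: a carbonyl carbon stands directly on N4, and the carbon on the other side of that carbonyl, a methylene, carries a cyano group. So the two ends of the chain differ: N5 has a methyl group, and N4 has the acyl group.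

The alkyne has two carbon atoms, joined by the triple bond C8-C9. C8 bears a bromine atom and C9 bears a hydrogen atom.

Now the bonds. Two new bonds form in this step. N5-C8 forms between the methyl-bearing end of the nitrogen chain and the bromine-bearing carbon. N4-C9 forms between the acyl-bearing end of the chain and the hydrogen-bearing carbon. N5-N6 drops to a single bond, and C8-C9 drops to a double bond. Every atom of both molecules stands in the product.

That product is a five-membered ring of N5, N6, N4, C9 and C8, drawn without formal charges. Each ring nitrogen keeps its group: a methyl group on N5, a methyl group on N6, the acyl group on N4. The carbonyl and cyano groups stand outside the ring. C8 keeps its bromine atom and is now bonded to N5; C9 keeps its hydrogen atom and is now bonded to N4.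

The path was followed from the saddle point down to both ends. At the saddle point the reacting atoms N5, C8, C9, N4 and N6 form a ring of five atoms.

How far a bond has come means the share that it has made of its change in Wiberg bond order between the path's two ends; energies are electronic, at B3LYP-D3(BJ)/def2-SVP, in the gas phase, counted from the complex of the two partners. 13.4 kcal/mol is the barrier, -53.3 kcal/mol the reaction energy. At the saddle point N5-C8 measures 2.18 Å (bond order 0.32) and N4-C9 measures 2.16 Å (bond order 0.30). The 359 steps of its class, computed alike, have a median of 30% for how far the two forming bonds have come at the saddle point, and eight of ten lie between 28% and 32%; here it is 29% on the mean: this step lies at the lower edge of that span, within a point of its end. These steps split at their median reaction energy, -50.3 kcal/mol: the more downhill half has its saddle points at a median of 29%, the other half at 30%: within a point of each other: in this class the two halves do not part; this step is of the more downhill half. Its class beside two others computed alike, in the order of their median reaction energies; each gives that median and the median of how far the bonds have come at the saddle points: this step's own class, 359 steps: -50.3 kcal/mol, 30%; 701 steps of the kind a 1,3-dipolar cycloaddition of a nitrile sulfide to an alkene: -34.9 kcal/mol, 27%; 138 steps of the kind a [1,5]-sigmatropic shift of an acyl group around a cyclopentadiene ring: -1.4 kcal/mol, 50%. Eight of ten or more of the steps of this step's class keep within 2 points of its median; allow for as much on a next step of the class. At the more reliable ωB97M-V/def2-TZVP the median reaction energy for the 1,3-dipolar cycloaddition of a nitrile sulfide to an alkene would be about -45 kcal/mol in place of -34.9 kcal/mol.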